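`C1C[C@H:5]([CH2:6][OH:8])O1`

The atoms that react make up a ring of four at the transition state: H5, C5, C6 and O8. In the reactant `C1C[C@H:5]([CH2:6][OH:8])O1`, C5 is a carbon of a four-membered cyclic ether; it carries H5 and the side-chain carbon C6, and C6 carries the hydroxyl oxygen O8. In the product `C1C[C@@:5]([OH:8])([CH3:6])O1` the two substituents have changed places: O8 stands on C5, and H5 belongs to a methyl group at C6. Reading one drawing against the other gives four changes. C5-H5 breaks and O8-C6 breaks; C6-H5 forms and O8-C5 forms. The bond between C5 and C6 is drawn single on both sides, and the cyclic ether stays as it is.

Three questions are open. Where on the path does the transition state lie? Do the four bonds change as one, or one after the other? How high is the barrier?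

Two conventions come before the numbers. For the bonds, by bond order is meant the Wiberg bond order in the IAO basis, by charge the IAO charge. For the heights, energies are given in electronic energy at B3LYP-D3(BJ)/def2-SVP in the gas phase, unless something else is named, and a barrier is counted from the minimum at the reactant end of the path.

The walk along the path begins at the reactant end, where the thing to look at is the pair of bonds that hold H5 on C5 and O8 on C6, set against the two contacts across the ring. In the calculation, at 4% of the stretch of the path in which the bonds change the electronic energy at B3LYP-D3(BJ)/def2-SVP in the gas phase is 47.2 kcal/mol above the minimum at the reactant end of the path, with C6-H5 at 1.81 Å (bond order 0.03), O8-C5 at 2.37 Å (0.02), C5-H5 at 1.18 Å (0.84), O8-C6 at 1.77 Å (0.83).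

The next thing to look for is the top of the profile. Along this coordinate, the transition state comes at 32% of the stretch of the path in which the bonds change. The four bonds can be inspected there as well: at 32% of the stretch of the path in which the bonds change the electronic energy at B3LYP-D3(BJ)/def2-SVP in the gas phase is 99.1 kcal/mol above the minimum at the reactant end of the path, with C6-H5 at 1.51 Å (bond order 0.41), O8-C5 at 2.26 Å (0.19), C5-H5 at 1.69 Å (0.27), O8-C6 at 1.97 Å (0.35). Which of the two new bonds has come further at this point? The bond orders show that at the transition state, C6-H5 is further along than O8-C5.

Then comes the question of sequence, asked for the oxygen, which has to leave one carbon and arrive at its neighbour. For its two bonds, along the path O8-C5 lags behind O8-C6. For the hydrogen's old bond and the oxygen's new one, along the path C5-H5 changes before O8-C5. As to the shape of the profile, the path runs in one stage.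

The height of the saddle point follows. The path's own profile has a barrier of 99.1 kcal/mol in electronic energy above the minimum at the reactant end of the path at B3LYP-D3(BJ)/def2-SVP in the gas phase. A single-point energy on the same geometries gives a barrier of 98.8 kcal/mol in electronic energy above the minimum at the reactant end of the path at ωB97M-V/def2-TZVP//B3LYP-D3(BJ)/def2-SVP in the gas phase.

What remains is the product end, where the bond to watch is the one between O8 and C5, beside the finished methyl group at C6. Close to the end of the stretch, at 98% of the stretch of the path in which the bonds change the electronic energy at B3LYP-D3(BJ)/def2-SVP in the gas phase is 19.7 kcal/mol above the minimum at the reactant end of the path, with C6-H5 at 1.11 Å (bond order 0.95), O8-C5 at 1.75 Å (0.78), C5-H5 at 2.20 Å (0.00), O8-C6 at 2.31 Å (0.02).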